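`C[S@@:1](=O)[O:9][CH2:4][C:8]#[C:2]c1ccc(Cl)cc1`

C2-S1 has to be made and C4-O9 has to be broken, and the drawing to read them from is `C[S@@:1](=O)[O:9][CH2:4][C:8]#[C:2]c1ccc(Cl)cc1>>C[S@@:1](=O)(=[O:9])[C:2](c1ccc(Cl)cc1)=[C:8]=[CH2:4]`. The step drawn here, read from left to right, is a [2,3] rearrangement of a propargyl sulfinate to an allenyl sulfone. In the reactant S1 has three neighbours: a methyl group, a doubly bonded oxygen and O9. O9 links S1 to the methylene carbon C4, C4 is bonded to C8, and C8 is triple-bonded to C2, which carries a para-chlorophenyl ring. Note for later: the new C2-S1 bond lands on the aryl-bearing end of the triple bond. O9-S1 rises to a double bond, and S1 has four neighbours in the product: the methyl group, two doubly bonded oxygens and C2. C2-C8 is drawn triple on the left and double on the right. C8-C4 rises to a double bond, which leaves C4 as a terminal methylene with its two hydrogens and C8 with two double bonds. At the saddle point the reacting atoms S1, O9, C4, C8 and C2 form a ring of five atoms. As its zero a barrier has the reactant at its lowest located minimum; a solvent model enters by single points alone, on the geometries optimised in the gas phase; every barrier here is an electronic energy at B3LYP-D3(BJ)/def2-SVP. For this step a barrier of 33.9 kcal/mol in the gas phase stands beside one of 32.5 kcal/mol in a conductor-like polarizable continuum model of toluene; that makes a shift of -1.4 kcal/mol. Looking at all 79 counted steps of this class, the shifts centre on a median of -1.0 kcal/mol, with eight of ten inside -1.6 kcal/mol to -0.7 kcal/mol; this step, itself counted, lies within that span. If a further step of this class is in question, the estimate of the barrier in the conductor-like model of toluene is the value in the gas phase less 1.0 kcal/mol; that estimate has a margin of 0.6 kcal/mol (so far does the span reach from its median); the margin takes up the spread of the shift: how near a continuum model comes to a real solvent is another matter; at 0.6 kcal/mol the margin is over half of the median's 1.0 kcal/mol: the rule says which way the barrier shifts rather than how far. This step's barrier by the rule is 33.9 kcal/mol less 1.0 kcal/mol, which is 32.9 kcal/mol; the calculation in the conductor-like model of toluene gives 32.5 kcal/mol, and that leaves 0.4 kcal/mol, inside the margin; without the 1.0 kcal/mol of the rule the gap is 1.4 kcal/mol. The def2-SVP basis is too small for the bonds of oxidised sulfur. With the geometries unchanged, a better level, ωB97M-V/def2-TZVP, gives this step a gas-phase barrier of 28.5 kcal/mol.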